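In the reaction `O=[C:8]1[CH2:7][C@@:4](c2ccccc2)(c2ccc(Br)cc2)[O:5]1>>O=[C:8]=[O:5].Brc1ccc([C:4](c2ccccc2)=[CH2:7])cc1`, C4 carries a phenyl ring and a para-bromophenyl ring, and the neighbouring C7 is a methylene carbon with two hydrogens. As drawn, from left to right, this step is a loss of carbon dioxide from a beta-lactone ([2+2] cycloreversion to an alkene).

The reactant `O=[C:8]1[CH2:7][C@@:4](c2ccccc2)(c2ccc(Br)cc2)[O:5]1` is a single molecule with a four-membered ring made up of C4, O5, C8 and C7. C8 is the carbonyl carbon of this ring: it has a doubly bonded oxygen outside the ring and a single bond to the ring oxygen O5. The two aryl rings on C4 differ by the bromine atom at the para position of one of them, and C4 is drawn as a stereocentre of one defined configuration.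

The product side holds two molecules. One is carbon dioxide, `O=[C:8]=[O:5]`, in which C8 bears two doubly bonded oxygens, one of them O5. The other is the alkene `[CH2:7]=[C:4](c1ccccc1)c1ccc(Br)cc1`, whose two alkene carbons are C4 and C7.

Two bonds of the ring break, C7-C8 and C4-O5, and they lie on opposite sides of the ring. The step joins no pair of atoms that were apart in the reactant. C7-C4 rises to a double bond, and O5-C8 rises to a double bond. O5, bonded to C4 and C8 in the reactant, has C8 as its one neighbour in carbon dioxide. The stereocentre at C4 is gone on the product side, where the two aryl rings share one alkene carbon and C7 is the methylene end.

Each reaction energy is the difference between the separate, relaxed molecules of the two sides: what the product side has, less what the reactant side has; energies, geometries and harmonic frequencies alike come from B3LYP-D3(BJ)/def2-SVP, gas phase; the class is one in which one molecule becomes two; 298.15 K, every species an ideal gas at 1 atm. A correction of -12.7 kcal/mol leads from this step's reaction energy of -12.1 kcal/mol in electronic energy to -24.8 kcal/mol in free energy. The entropy term alone comes to -11.2 kcal/mol: two molecules move and turn freely where one did, and what was vibration is now free motion; the remaining -1.5 kcal/mol of the correction comes from zero-point energy and thermal enthalpy. Over 8,144 computed steps of every class in which one molecule becomes two (up to 24 non-hydrogen atoms), -15.1 kcal/mol is the median correction, and from -17.1 kcal/mol to -13.3 kcal/mol lie four in five; where no class is known, take 15.1 kcal/mol off the electronic reaction energy and keep a margin of 2.0 kcal/mol. The margin is too narrow for some kinds of splitting, though, which take off about 18 kcal/mol. In this one class 172 steps are counted: median correction -13.4 kcal/mol, four fifths of them between -14.3 kcal/mol and -13.1 kcal/mol; this step's own correction lies over that range. For a further step of the class: take 13.4 kcal/mol off its electronic reaction energy to obtain the one in free energy; margin 0.9 kcal/mol (how far that range reaches from its median); neither margin says how accurate a reaction energy is at this level: each measures the spread of the correction. On this step, by the count of molecules alone, -12.1 kcal/mol less 15.1 kcal/mol gives -27.2 kcal/mol, 2.4 kcal/mol from the computed -24.8 kcal/mol: outside the count's margin of 2.0 kcal/mol. The class's rule yields -12.1 kcal/mol less 13.4 kcal/mol, that is -25.5 kcal/mol, and leaves 0.7 kcal/mol to the computed -24.8 kcal/mol: inside the class's margin of 0.9 kcal/mol; on this step the class's rule is the closer of the two; a step beyond the end of the class's range that lies nearer the median can still lie inside the class's margin, which is that range's longer side.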